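Notes on one dipole, two terminal alkenes, one group swapped. Start with the drawing: `[N-:4]=[N+:8]=[O:6].C1CC1[CH:1]=[CH2:7]>>C1CC1[C@@H:1]1[N:4]=[N:8][O:6][CH2:7]1`. The dipole `[N-:4]=[N+:8]=[O:6]` has N8 in the middle, with N4 and O6 at its two ends. The alkene `[CH2:7]=[CH:1]C1CC1` has a bare methylene end at C7, and C1 carries a three-membered ring. In the second alkene, `[CH2:7]=[CH:1]C(OC)OC`, C1 instead carries a single carbon bearing two methoxy groups. Nothing else differs. The varied group therefore sits directly on an atom that gains a bond. Two bonds form, O6-C7 and N4-C1, and C7-C1 drops to a single bond. O6-N8 drops to a single bond too. The product `C1CC1[C@H]1CON=N1` is a five-membered ring.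

The forecaster reasoned that the alkene supplies electron density to the dipole. It reasoned that the bent ring bonds of the cyclopropyl group would push density into the double bond. The forecaster expected the two oxygens of the dimethoxymethyl group to pull density away from C1. That alkene should be the poorer donor. The forecaster expected the cyclopropyl member to have the lower barrier. It judged the electronic effects moderate and expected a gap to match.

Unless something else is named, barriers are counted from the separated molecules and given in electronic energy, in the gas phase, at ωB97M-V/def2-TZVP//B3LYP-D3(BJ)/def2-SVP. The blind forecast that the cyclopropyl member would have the lower barrier does not hold: the barrier in electronic energy above the separated molecules at ωB97M-V/def2-TZVP//B3LYP-D3(BJ)/def2-SVP in the gas phase for the dimethoxymethyl member, 27.6 kcal/mol, is lower than that for the cyclopropyl member, 29.7 kcal/mol. Now the size of the gap. The blind forecast of 2.0 kcal/mol for the gap by which the cyclopropyl member would lie below the other, both barriers taken in electronic energy above the separated molecules at ωB97M-V/def2-TZVP//B3LYP-D3(BJ)/def2-SVP in the gas phase, came out 4.1 kcal/mol too large. From one member to the other, the barrier in electronic energy above the separated molecules at ωB97M-V/def2-TZVP//B3LYP-D3(BJ)/def2-SVP in the gas phase of the dimethoxymethyl member lies 2.1 kcal/mol below that of the cyclopropyl member.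

On to the two transition states. The charges are IAO charges and the bond orders are of Wiberg's kind, in the IAO basis, at B3LYP-D3(BJ)/def2-SVP. How far have N4-C1 and O6-C7 come in each member, and how evenly? The two members are about the same in the mean share of their change in bond order that the two forming bonds have made, the charge on O6, the charge on N4, the charge on C7 and the synchronicity, all at the transition state. As for position along the path, the transition state is central in both members.

Next comes C1, the atom bearing the varied group. The charge on C1 at the transition state of the cyclopropyl member, -0.11 e, is more positive than that at the transition state of the dimethoxymethyl member, -0.15 e.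

Then the product end of the step: the reaction energy in electronic energy between the separate, relaxed molecules of the two sides at ωB97M-V/def2-TZVP//B3LYP-D3(BJ)/def2-SVP in the gas phase for the cyclopropyl member, -11.2 kcal/mol, is higher than that for the dimethoxymethyl member, -13.0 kcal/mol.

One last pair of barriers for these notes. The barrier in electronic energy above the separated molecules at B3LYP-D3(BJ)/def2-SVP in the gas phase for the cyclopropyl member, 24.8 kcal/mol, is higher than that for the dimethoxymethyl member, 22.4 kcal/mol.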